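In `[H]/N=[C:5]1/C[C:2]1(N=C)[OH:9].[CH2:4]=[CH2:6]>>[H]/N=[C:5](/C[C:2](N=C)=[O:9])[CH2:6][CH3:4]`, what does it take to make C4-H9 and C6-C5 and to break O9-H9 and C2-C5, and how high is the barrier?

In this step, as in every member of its class, a carbon-carbon bond forms, a carbon-hydrogen bond forms, a carbon-carbon bond breaks, a hydrogen-oxygen bond breaks, a carbon-oxygen single bond becomes a double bond and a carbon-carbon double bond becomes a single bond; the members are steps that start from two molecules, all from a public data set and recomputed here. The class takes in which changing bonds share an atom and leaves out all else in a structure; in size the members go up to 10 non-hydrogen atoms.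

Good question, and the drawing answers its structural half. One molecule is a three-membered carbon ring made of C2, C5 and a methylene carbon. C5 carries an imine nitrogen, double-bonded to the ring and bearing one hydrogen. C2 carries the hydroxyl group, O9 with H9, and another nitrogen, which is double-bonded to a methylene end. The other molecule is ethene, with C4 and C6 as its two carbons. H9 is the hydrogen that changes partners: O9-H9 breaks and C4-H9 forms. In the carbon skeleton, C2-C5 breaks, which opens the three-membered ring, and C6-C5 forms. C2-O9 rises to a double bond and C6-C4 drops to a single bond. At the saddle point the reacting atoms C2, C5, C6, C4, H9 and O9 form a ring of six atoms. What is new in the product is an open chain: C5 bears an ethyl group through C6, with the former H9 on its methyl end C4, and C2 is now a carbonyl carbon.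

Measured from the separated molecules, the two barriers share one level, B3LYP-D3(BJ)/def2-SVP in the gas phase, which also gave geometries and harmonic frequencies; in this class two molecules meet at the saddle point. Zero-point energy is what a molecule's vibrations keep at absolute zero; a barrier takes in its change from starting point to saddle point. The electronic barrier of this step, 26.7 kcal/mol, becomes 25.1 kcal/mol with zero-point energy: the correction amounts to -1.6 kcal/mol. 67 steps of the class are counted: their median correction is -2.2 kcal/mol, and four of five run from -3.3 kcal/mol to -1.3 kcal/mol; this step's correction lies inside that range. To estimate a further step of this class, take 2.2 kcal/mol off its electronic barrier and expect to be within 1.1 kcal/mol, as for at least four in five counted steps. Checked on this step itself: 24.5 kcal/mol from the rule, 25.1 kcal/mol from the calculation, a distance of 0.6 kcal/mol, inside the margin. B3LYP-D3(BJ)/def2-SVP puts this step's electronic barrier too low: on the same geometries ωB97M-V/def2-TZVP gives 39.8 kcal/mol.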